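Two new bonds have to be made in `C[C:2]1=[N+:6]([O-:5])CCC1.FC(F)(F)OC[C:3]#[CH:4]>>C[C@:2]12CCC[N:6]1[O:5][CH:4]=[C:3]2COC(F)(F)F`: C2-C3 and O5-C4. Nothing is drawn as breaking outright; C2-N6 drops to a single bond, and the triple bond C3-C4 ends as a double bond. C2 carries a methyl group and belongs to the five-membered ring of the first reactant, where N6 bears O5 with its negative formal charge. In the second reactant, C3 carries the methylene group of the side chain, and C4 keeps its hydrogen. In the product, C2, C3, C4, O5 and N6 make up a new five-membered ring, fused to the old one along C2-N6. The step drawn here, read from left to right, is a 1,3-dipolar cycloaddition of a nitrone to an alkyne.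

The saddle point and the minima on both sides were optimised at B3LYP-D3(BJ)/def2-SVP, and at the saddle point the reacting atoms form a ring of five atoms. Every other level is a single point on those geometries. How high does the saddle point stand above the separated molecules, and how far does that number differ from level to level? What follows is electronic energy at B3LYP-D3(BJ)/def2-SVP in the gas phase, with each barrier counted from the separated molecules, wherever nothing else is named. The calculation finds a 4.6 kcal/mol barrier above the separated molecules, in electronic energy at B3LYP-D3(BJ)/def2-SVP in the gas phase.

Taking the levels in turn, the first single point yields a 14.2 kcal/mol barrier above the separated molecules, in electronic energy at B3LYP/def2-SVP//B3LYP-D3(BJ)/def2-SVP in the gas phase. A single point with another basis set gives a 4.1 kcal/mol barrier above the separated molecules, in electronic energy at B3LYP-D3(BJ)/6-31G(d)//B3LYP-D3(BJ)/def2-SVP in the gas phase. With another functional and another basis set, the step has a 9.7 kcal/mol barrier above the separated molecules, in electronic energy at ωB97M-V/def2-TZVP//B3LYP-D3(BJ)/def2-SVP in the gas phase.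

And the step as a whole, from the separated reactants to the relaxed product? On the optimised structures the calculation has a reaction energy of -50.5 kcal/mol between the separate, relaxed molecules of the two sides, in electronic energy at B3LYP-D3(BJ)/def2-SVP in the gas phase. The first single point yields a reaction energy of -41.0 kcal/mol between the separate, relaxed molecules of the two sides, in electronic energy at B3LYP/def2-SVP//B3LYP-D3(BJ)/def2-SVP in the gas phase. The second gives a reaction energy of -52.3 kcal/mol between the separate, relaxed molecules of the two sides, in electronic energy at B3LYP-D3(BJ)/6-31G(d)//B3LYP-D3(BJ)/def2-SVP in the gas phase. The third brings a reaction energy of -50.9 kcal/mol between the separate, relaxed molecules of the two sides, in electronic energy at ωB97M-V/def2-TZVP//B3LYP-D3(BJ)/def2-SVP in the gas phase.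

How large is each shift in the barrier? For the dispersion term, at B3LYP-D3(BJ)/def2-SVP, in electronic energy, the D3(BJ) dispersion term lowers the barrier, counted from the separated molecules, by 9.6 kcal/mol. For the change of basis set, from B3LYP-D3(BJ)/def2-SVP to B3LYP-D3(BJ)/6-31G(d)//B3LYP-D3(BJ)/def2-SVP the barrier, counted from the separated molecules, moves by 0.5 kcal/mol: the two values count as about the same; both barriers are in electronic energy in the gas phase. For the remaining level, from B3LYP-D3(BJ)/def2-SVP to ωB97M-V/def2-TZVP//B3LYP-D3(BJ)/def2-SVP the barrier, counted from the separated molecules, rises by 5.1 kcal/mol; both barriers are in electronic energy in the gas phase.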